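What sits on the reacting atoms? The step as drawn is `CO[c:6]1o[cH:9][cH:4][cH:2]1.CC(C)OC[CH:8]=[O:3]>>CO[C@:6]12O[C@H:9]([CH:4]=[CH:2]1)[C@H:8](COC(C)C)[O:3]2`. C6 carries the methoxy group, is bonded to the ring oxygen and has C2 as its other ring neighbour. C9 is the second carbon bonded to the ring oxygen, and it bears a hydrogen. C8 is the aldehyde carbon, with a hydrogen and a methylene that leads on to an isopropyl ether oxygen. O3 is the carbonyl oxygen on C8.

The step drawn here, read from left to right, is a hetero-Diels-Alder reaction of a diene with a heterodienophile.

What has to change? Two bonds form, C9-C8 and C6-O3. C8-O3 drops to a single bond, and C4-C2 rises to a double bond.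

What should that cost? The forecaster reasoned that the furan ring would have to surrender its ring stabilization at the saddle point. The forecaster argued that an aldehyde would be a weaker dienophile than an activated alkene. The gas phase should add to the cost, with no acid to polarize the carbonyl. The methoxy group should lower the cost somewhat.

And the overall balance? The forecaster reasoned that two sigma bonds would replace the ring's pi system and the carbonyl pi bond. It expected the orthoester at C6 to bring some stabilization. It thought the lost ring stabilization and the bicyclic frame would offset much of that. It expected the reaction to run downhill on balance.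

How high is the barrier, then? That question must first say which energy it means. Unless something else is named, an energy here is an electronic energy at ωB97M-V/def2-TZVP on geometries from B3LYP-D3(BJ)/def2-SVP in the gas phase and a barrier is counted from the separated molecules.

The bare climb comes out as an 11.9 kcal/mol barrier at ωB97M-V/def2-TZVP//B3LYP-D3(BJ)/def2-SVP in the gas phase, in electronic energy, above the separated molecules. The blind forecast of 27.0 kcal/mol for the barrier in electronic energy above the separated molecules at ωB97M-V/def2-TZVP//B3LYP-D3(BJ)/def2-SVP in the gas phase proved 15.1 kcal/mol too high.

Is that the number to trust? The first correction brings a 13.8 kcal/mol barrier at ωB97M-V/def2-TZVP//B3LYP-D3(BJ)/def2-SVP in the gas phase, in electronic energy with zero-point energy, above the separated molecules.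

The enthalpy of activation is the difference in enthalpy between the saddle point and the separated molecules, the electronic energy corrected for zero-point and thermal motion. Next comes a 13.0 kcal/mol barrier at ωB97M-V/def2-TZVP//B3LYP-D3(BJ)/def2-SVP in the gas phase, in enthalpy, above the separated molecules.

What of free energy? The saddle point stands at a 27.0 kcal/mol barrier at ωB97M-V/def2-TZVP//B3LYP-D3(BJ)/def2-SVP in the gas phase, in free energy (harmonic, 1 atm), above the separated molecules.

Does the handling of low modes matter? The calculation then has a 27.8 kcal/mol barrier at ωB97M-V/def2-TZVP//B3LYP-D3(BJ)/def2-SVP in the gas phase, in free energy (low modes after Grimme, 1 atm), above the separated molecules.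

The last question is the standard state. The saddle point then shows a 25.1 kcal/mol barrier at ωB97M-V/def2-TZVP//B3LYP-D3(BJ)/def2-SVP in the gas phase, in free energy (harmonic, 1 M), above the separated molecules. Beside it stands a 25.9 kcal/mol barrier at ωB97M-V/def2-TZVP//B3LYP-D3(BJ)/def2-SVP in the gas phase, in free energy (low modes after Grimme, 1 M), above the separated molecules.

Where does the step lead? The step ends with a reaction energy of -8.3 kcal/mol at ωB97M-V/def2-TZVP//B3LYP-D3(BJ)/def2-SVP in the gas phase, in electronic energy, between the separate, relaxed molecules of the two sides. The blind forecast of -9.0 kcal/mol for the reaction energy in electronic energy between the separate, relaxed molecules of the two sides at ωB97M-V/def2-TZVP//B3LYP-D3(BJ)/def2-SVP in the gas phase proved 0.7 kcal/mol too low, which counts as a hit. The path records a reaction energy of -3.3 kcal/mol at ωB97M-V/def2-TZVP//B3LYP-D3(BJ)/def2-SVP in the gas phase, in electronic energy, between the minima at the two ends of the path. The same path carries a reaction energy of 3.6 kcal/mol at B3LYP-D3(BJ)/def2-SVP in the gas phase, in electronic energy, between the minima at the two ends of the path.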